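We begin at the reactant end of the path, and we write the whole step on the board: `[CH2:3]=[N+:4]=[N-:8].Fc1ccc([C:2]#[CH:1])cc1>>Fc1ccc([C:2]2=[CH:1][N:8]=[N:4][CH2:3]2)cc1`. The step drawn here, read from left to right, is a 1,3-dipolar cycloaddition of a diazo compound to an alkyne.

Let us go through the left-hand side atom by atom. The diazo compound is `[CH2:3]=[N+:4]=[N-:8]`. C3 is a methylene carbon, drawn with a double bond to N4, and N4 is drawn with a double bond to the terminal nitrogen N8. N4 carries a formal positive charge and N8 a formal negative one. The alkyne is `Fc1ccc([C:2]#[CH:1])cc1`. C1 carries the terminal hydrogen, C2 is triple-bonded to C1 and carries the benzene ring, and the fluorine stands para to C2 on that ring.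

Now we look across the arrow at `Fc1ccc([C:2]2=[CH:1][N:8]=[N:4][CH2:3]2)cc1`. There C3 is bonded to C2, and N8 is bonded to C1. Two bonds form, then: C3-C2 and N8-C1. The product holds a ring of five atoms: C1, C2, C3, N4 and N8. That leaves N4 between C3 and N8 in the ring. C3-N4 drops to a single bond, and C2-C1 is drawn as a double bond where the alkyne has a triple one. N4-N8 is drawn double on both sides of the arrow. C3 keeps both its hydrogens, and C1 keeps its own.

We now follow the path, and two conventions go on the board. Unless the sentence names something else, read every energy as electronic energy at B3LYP-D3(BJ)/def2-SVP in the gas phase and every barrier as measured from the complex of the two partners. The charges are IAO charges and the bond orders are of Wiberg's kind, in the IAO basis.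

The pairs to watch are C3 with C2 and N8 with C1. At 4% of the stretch of the path in which the bonds change, the electronic energy at B3LYP-D3(BJ)/def2-SVP in the gas phase is 11.4 kcal/mol above the complex of the two partners, with C3-C2 at 2.62 Å (bond order 0.07), N8-C1 at 2.56 Å (0.07).

Where does the transition state lie? The transition state is reached at 32% of the stretch of the path in which the bonds change. Turning to C3-C2 and N8-C1 there, at 32% of the stretch of the path in which the bonds change, the electronic energy at B3LYP-D3(BJ)/def2-SVP in the gas phase is 18.9 kcal/mol above the complex of the two partners, with C3-C2 at 2.26 Å (bond order 0.30), N8-C1 at 2.29 Å (0.28).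

From the point at 32% of that stretch the energy has 70.0 kcal/mol yet to fall to the minimum at the product end of the path. The calculation gives a reaction energy of -51.1 kcal/mol at B3LYP-D3(BJ)/def2-SVP in the gas phase, in electronic energy, between the minima at the two ends of the path.

How high is the barrier? For the path itself we write down an 18.9 kcal/mol barrier at B3LYP-D3(BJ)/def2-SVP in the gas phase, in electronic energy, above the complex of the two partners. Right beside it goes a 20.8 kcal/mol barrier at ωB97M-V/def2-TZVP//B3LYP-D3(BJ)/def2-SVP in the gas phase, in electronic energy, above the complex of the two partners.

How far have the two forming bonds come at the transition state? The two forming bonds have made 27% of their change in bond order at the transition state, on average: by that measure (under 40% early, over 60% late) it is early; where it lies on the way, in per cent of the stretch, is another measure.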